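How high is the barrier on this step? Here is the step. `[RhH:1]<-1(<-[CH:2](=[CH2:3]1)C[C@@]1(C(F)(F)F)c2c(ccc(c2)Cl)NC(O1)=O)(<-[P](C(C)C)(C(C)C)C(C)C)(<-[C-:4]#[O+])<-[C-]#[O+]>>[Rh:1]([C@@H:2](C[C@]1(c2cc(ccc2NC(=O)O1)Cl)C(F)(F)F)[CH3:3])(<-[C-:4]#[O+])(<-[P](C(C)C)(C(C)C)C(C)C)<-[C-]#[O+]` An arrow shows a ligand atom that lends electrons to the metal, and neighbouring carbons with arrows are held side-on as one unit. The ligands of Rh1 at the start include triisopropylphosphine and two carbon monoxide ligands. Rh1 also carries H1 and the alkene C2-C3. C3 is the bare end of that alkene, and C2 carries a methylene leading to a carbon with a trifluoromethyl group, part of a cyclic carbamate fused to a benzene ring with a chlorine on it. The step is a hydride shift from rhodium to the end carbon of a bound alkene. In the drawing C3-H1 forms while Rh1-H1 and Rh1-C3 break. The end form is an alkyl on Rh1, attached through C2, with C3 now a methyl group. The neural network potential OrbMol v2 gave energies and geometries.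

The forecaster had a note on the starting form, the drawing and the kind of step, and no number. It took the metal as five-coordinate, with the hydride on the axis and the alkene in the equatorial plane, and reasoned that the alkene had to turn about its bond to the metal until C2 and C3 shared a plane with Rh1 and H1. The two carbonyls held the metal's back-donation, so it judged that turn a real cost, one counted inside the barrier as the path began at the relaxed minimum, but its reason was mistaken, since less back-donation to an alkene tends to make the turn easier. An electron-poor metal and a loosely held alkene favoured easy migration, and the large phosphine pushed toward the less crowded four-coordinate alkyl. Against this, it saw the metal landing on the substituted carbon C2, whose large side group met the phosphine and added a little to the climb, while the trifluoromethyl group sat too far off to count for much. It pictured a tight, kite-shaped saddle point, with the metal-hydrogen bond stretched only a little and the new carbon-hydrogen contact still long, as the step looked about thermoneutral and the saddle somewhat early.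

Now the calculation, energy first. OrbMol v2 was fitted to ωB97M-V/def2-TZVPD, and a small network taught at that level on similar steps corrected its electronic energies. Electronic energies contain no zero-point energy, while a hydrogen moves in this step. The measure is gas-phase electronic energy, from the starting minimum. The step climbs to a saddle point 15.5 kcal/mol above the start. The barrier rests on one initial conformer. The guess for the barrier, 13.0 kcal/mol, turned out 2.5 kcal/mol too low. End minus start is -0.2 kcal/mol, too little to call one the lower. One arrangement of the ligands was computed. The other steps of the cycle were not calculated.

Then the geometry, atom by atom. At the start the alkene lies across the line from Rh1 to H1, so its turn is part of the climb. C2-C3 moves from 1.39 Å in the reactant form to 1.43 Å at the saddle and to 1.54 Å in the product form. The kite can be checked on the atoms Rh1, C2, C3 and H1. Rh1-C3 reads 2.24 Å at the saddle, and Rh1-C2 comes to 2.13 Å at the saddle point. Two angles describe its shape: at the saddle point the angle C2-Rh1-H1 comes to 76°, and the angle Rh1-H1-C3 is 89° at the saddle point. The forecaster leaned on the carbonyls, and C4 is one of them. Rh1-C4 comes to 1.95 Å at the saddle point, against 1.92 Å in the reactant form and 1.89 Å in the product form. Last come the verdicts on the two bonds that carry the hydrogen. In the reactant form Rh1-H1 is 1.56 Å, at the transition state 1.61 Å. The guess for Rh1-H1 in the transition state, 1.65 Å, turned out 0.04 Å too long. C3-H1 goes from 1.59 Å at the saddle point to 1.09 Å in the product form. On C3-H1 at the transition state the forecaster named 1.72 Å, which is 0.13 Å too long.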